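`[CoH:4]<-1(<-[CH2:7]=[CH:3]1[C@H]([C@H](O)CNC[C@@H](O)[C@@H](C=C)O)[OH:5])(<-[C-:1]#[O+:6])(<-[P:8](c1ccccc1)(C)C)<-[C-]#[O+]`

A: The organic partner is a long amino polyol, with hydroxyl groups along its chain and another vinyl group at its far end, and its terminal alkene C3-C7 sits side-on on cobalt Co4, beside the hydride H4. Here is the step: `[CoH:4]<-1(<-[CH2:7]=[CH:3]1[C@H]([C@H](O)CNC[C@@H](O)[C@@H](C=C)O)[OH:5])(<-[C-:1]#[O+:6])(<-[P:8](c1ccccc1)(C)C)<-[C-]#[O+]>>[Co:4](<-[P:8](c1ccccc1)(C)C)(<-[C-:1]#[O+:6])(<-[C-]#[O+])[C@H:3]([C@@H]([OH:5])[C@@H](CNC[C@@H](O)[C@H](O)C=C)O)[CH3:7]`

B: What else sits on the metal?

A: At the start Co4 carries dimethylphenylphosphine and two carbon monoxide ligands. At the start P8 stands beside H4 on Co4, and at the end it still stands beside H4.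

B: And what changes?

A: What happens here is a hydride shift from cobalt to the end carbon of a bound alkene. C7-H4 forms while Co4-H4 and Co4-C7 turn into an agostic contact. C3 ends up bonded to Co4 as an alkyl carbon, and C7 becomes a methyl group. The drawing omits it, but at the end H4 and C7 are still held by Co4, an agostic contact.

B: How was it treated?

A: The origin of energies and coordinates is OrbMol v2, a neural network potential; OrbMol v2 was fitted to ωB97M-V/def2-TZVPD, and a small network trained at this level on like steps corrected both geometries and energies. The complex was treated as a singlet throughout.

B: The forecaster was given the structures, the type of step, the method and a remark on the start, but no number. The forecaster judged the frame crowded and the metal soft, and it reasoned that the electron-poor alkyl would keep an agostic contact to Co4, which made the intrinsic step cheap. It expected the alkene to pay for turning into the plane of the Co4-H4 bond, giving up back-bonding that the phosphine's donation strengthened. It reasoned that the phosphine beside H4 would crowd the migrating arrangement, and that the polyol chain on C3 might lose hydrogen bonds or contacts as it swung. It judged that placing the substituted carbon C3 on the metal added steric strain. It therefore expected a modest barrier, above that of a bare ethylene analogue but still small. It pictured the top of the barrier as early and hydride-like, with H4 still firmly held by Co4 and the new contact to C7 still long.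

A: Barriers count from the starting form, in gas-phase electronic energy. The step climbs over an activation barrier of 12.2 kcal/mol. The barrier is that of one initial conformer. The guess of 11.0 kcal/mol for the barrier turned out 1.2 kcal/mol too low. The end minus the start comes to -0.9 kcal/mol, and the two count as level. Electronic energies contain no zero-point energy, while a hydrogen moves in this step.

B: What does the top of the barrier look like?

A: At the top of the barrier C7-H4 is 1.68 Å, in the final form 1.16 Å. On C7-H4 in the transition state the forecaster gave 1.62 Å, which is 0.06 Å too short. Co4-H4 comes to 1.48 Å at the top of the barrier, against 1.47 Å in the starting form and 1.75 Å in the final form. The guess of 1.56 Å for Co4-H4 at the saddle point ended up 0.08 Å too long. Co4-C7 is 2.07 Å in the starting form, 2.09 Å at the top of the barrier and 2.21 Å in the final form. At the top of the barrier Co4-C3 is 2.05 Å, in the final form 1.96 Å. C3-C7 moves from 1.39 Å through 1.41 Å at the top of the barrier to 1.50 Å. In the starting form Co4-C1 is 1.81 Å, at the top of the barrier 1.76 Å, in the final form 1.76 Å. The angle C3-Co4-H4 is 85° at the top of the barrier, and the angle Co4-H4-C7 measures 82° at the top of the barrier. At the start the alkene lies across the line from Co4 to H4, and at the transition state it is still partly turned.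

B: And the hydroxyl hydrogen H5, on the carbon bonded to C3, against the carbonyl oxygen O6?

A: In the starting form the contact H5···O6 is 3.0 Å, at the top of the barrier 2.3 Å, in the final form 2.8 Å.

B: What about other paths?

A: Forms with the ligands rearranged were not computed. No other reactive group of the molecule was examined. The drawing fixed which carbon ends on cobalt, and the calculation did not choose it.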